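What could the forecaster see, and what was hidden? It saw the reactant `C[C:9](C[C:8](=O)[NH2:3])=[O:7]`, the product `C[C:9]1([NH2:3])C[C:8](=O)[O:7]1`, and the list of bonds that change. It saw no length, no bond order and no energy of the saddle point.

The drawn structures say this much. In the reactant, N3 is bonded to C8, and O7 is doubly bonded to C9. In the product, N3 sits on C9, and O7 bridges C9 and C8 inside a ring of four atoms. Between the two pictures C9-N3 forms, C8-O7 forms, and C8-N3 breaks. The reacting atoms C9, N3, C8 and O7 themselves make a ring of four at the transition state.

How high would the barrier be? The forecaster reasoned that nothing in the structure would ease the step. It thought that N3 would be a poor leaving group with its lone pair tied up with the neighbouring carbonyl group. It reasoned that N3 would have to depart while also attacking C9. The forecaster argued that the short tether would compress the angles as O7 adds to C8. With no catalytic help in view, it expected a very high barrier.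

Where between the two sides would the transition state lie? The forecaster judged that the small-ring product should be much poorer in energy than the reactant. It inferred that the transition state should therefore look like the product. For that reason it expected C8-N3 to be stretched well beyond a normal bond, and it expected C8-O7 to be fairly short.

Before any number is accepted, what has to be known is whose it is and what kind it is.

The RGD1 data set reports no path followed from this saddle point at a DFT level; it assigned the saddle point to this reaction with a trained classifier. The saddle point and the energies are the set's: electronic energies at B3LYP-D3/TZVP in the gas phase, each side as the set optimised it. Ours, at B3LYP-D3(BJ)/def2-SVP on the set's geometries, are the bond orders (Wiberg, IAO basis) and the IAO charges.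

What is the geometry at the saddle point? The calculation gives C9-N3 at 1.56 Å and C8-O7 at 2.08 Å and C8-N3 at 1.86 Å at the transition state. How much bonding goes with these lengths? The calculation finds a bond order of 0.81 for C9-N3, a bond order of 0.31 for C8-O7 and a bond order of 0.49 for C8-N3. For the fourth bond of the ring it finds a bond order of 1.15 for C9-O7.

A bond order alone leaves open what share of each bond's change it stands for. On the two forming bonds: C9-N3 has made 80% of its change in bond order, and C8-O7 has made 28% of its change in bond order. On the breaking bond: C8-N3 has made 60% of its change in bond order. Setting the oxygen's new bond beside the others: at the transition state, C9-N3 is further along than C8-O7, and at the transition state, C8-O7 is less advanced than C8-N3. Over the whole set, the three forming and breaking bonds have made 56% of their change in bond order on average at the transition state.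

Where does the charge sit in the ring? The calculation puts a charge of 0.37 e on C9 and a charge of -0.64 e on O7. Beside them stand a charge of 0.49 e on C8 and a charge of -0.43 e on N3.

Now the energies. The calculation gives a barrier above the reactant that comes to 71.7 kcal/mol. Between the two sides it gives a reaction energy of 16.9 kcal/mol. For the way back it gives a reverse barrier of 54.8 kcal/mol above the product.

What became of each item? On the height: the blind forecast of 58.0 kcal/mol for the barrier was 13.7 kcal/mol too low. On the breaking bond's length: the blind forecast of 1.95 Å for C8-N3 at the transition state was 0.09 Å too long, which counts as a hit. On the length of the oxygen's new bond: the forecast of 1.80 Å for C8-O7 was 0.28 Å too short. On the place of the saddle point between the two sides: the blind forecast that the transition state would be late does not hold: this is a central transition state.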